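The bonds to make, and the double bonds to break open, carry the atom labels of `[H]/[N:9]=[CH:1]/C.C[C:6](C)=[CH:4]N>>C[C:6]1(C)[C@@H:4](N)[NH:9][C@@H:1]1C`. A carbon-carbon bond forms, a carbon-nitrogen bond forms, a carbon-carbon double bond becomes a single bond and a carbon-nitrogen double bond becomes a single bond: this step and the other members of its class, steps that start from two molecules, taken from a public data set and computed anew, share this pattern of bonds. The sorting looks at the changing bonds and at which of them share an atom, at nothing beyond in the molecules; the members hold up to 10 non-hydrogen atoms.

One molecule is the imine of acetaldehyde, a two-carbon chain that ends in the carbon-nitrogen double bond C1-N9. C1 bears a methyl group and one hydrogen, and N9 bears one hydrogen. The other molecule is an enamine with the carbon-carbon double bond C6-C4. C6 bears two methyl groups and no hydrogen, while C4 bears an amino group and one hydrogen. Two new bonds join the molecules: C6-C1 forms between the carbon with the two methyl groups and the imine carbon, and C4-N9 forms between the carbon with the amino group and the imine nitrogen. C6-C4 drops to a single bond, and C1-N9 drops to a single bond. What is new in the product is a saturated four-membered ring, an azetidine, made of three carbons and one nitrogen. N9 is now a ring nitrogen with its one hydrogen, C6 is a quaternary carbon, and C1 and C4 are drawn as stereocentres, C1 with its methyl group and C4 with its amino group.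

Gas phase, electronic energies, barriers from the separated molecules; the geometries come from B3LYP-D3(BJ)/def2-SVP. The barrier of this step: 58.0 kcal/mol at B3LYP/def2-SVP; 50.2 kcal/mol at B3LYP-D3(BJ)/def2-SVP; the move, -7.8 kcal/mol. That move has a median of -7.2 kcal/mol in its class (85 steps computed alike) and runs from -8.4 kcal/mol to -5.9 kcal/mol in eight of ten: this step lies inside that span. To estimate the barrier at B3LYP-D3(BJ)/def2-SVP of a next step computed alike, take its barrier at B3LYP/def2-SVP, add the median of the class and keep 1.3 kcal/mol as allowance; eight of ten or more of the counted steps lay inside. This step itself: 58.0 kcal/mol at B3LYP/def2-SVP against 50.2 kcal/mol at B3LYP-D3(BJ)/def2-SVP, 7.8 kcal/mol apart; with the median added 50.8 kcal/mol, 0.6 kcal/mol apart: within the allowance. The 85 steps counted include this step.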